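Question: for the cycloaddition `CO/[CH:4]=[CH:7]/[CH:2]=[CH:1]/C.N#C[C:9]#[CH:3]>>CO[C@@H:4]1[CH:7]=[CH:2][C@H:1](C)[CH:3]=[C:9]1C#N`, how high is the barrier, and what does that word mean once the kind of energy and the starting point of the count are named?

Start from the structures as drawn. In the diene `C/[CH:1]=[CH:2]/[CH:7]=[CH:4]/OC` a methoxy group sits on C4 and a methyl group on C1. In the alkyne `[CH:3]#[C:9]C#N` a cyano group sits on C9, and C3 bears only a hydrogen. C1-C3 forms and C4-C9 forms. The product `CO[C@@H]1C=C[C@H](C)C=C1C#N` contains a six-membered ring with the methoxy-bearing carbon next to the cyano-bearing one.

The forecaster reasoned that the methoxy group should make C1 the reactive end of the diene's filled orbital. It reasoned that the cyano group should pull down the alkyne's empty orbital, and that C3 should carry its main weight. This pairing of ends was expected to ease the climb compared with a plain hydrocarbon case. The forecaster thought that an alkyne should react somewhat more reluctantly than the corresponding alkene, and that the methyl group would add some drag. For the reaction energy, the forecaster argued that trading two pi bonds for two sigma bonds should release much energy, and that turning a triple bond into a ring double bond should add to this.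

One convention comes ahead of the numbers: unless something else is named, an energy here is an electronic energy at ωB97M-V/def2-TZVP on geometries from B3LYP-D3(BJ)/def2-SVP in the gas phase, and a barrier is counted from the separated molecules. The saddle point then stands for a 16.7 kcal/mol barrier in electronic energy above the separated molecules at ωB97M-V/def2-TZVP//B3LYP-D3(BJ)/def2-SVP in the gas phase. The blind forecast of 17.0 kcal/mol for the barrier in electronic energy above the separated molecules at ωB97M-V/def2-TZVP//B3LYP-D3(BJ)/def2-SVP in the gas phase came out 0.3 kcal/mol too high, which counts as a hit. Between the two sides the computed change is a -61.5 kcal/mol reaction energy in electronic energy between the separate, relaxed molecules of the two sides at ωB97M-V/def2-TZVP//B3LYP-D3(BJ)/def2-SVP in the gas phase. On that quantity, the blind forecast of -46.0 kcal/mol for the reaction energy in electronic energy between the separate, relaxed molecules of the two sides at ωB97M-V/def2-TZVP//B3LYP-D3(BJ)/def2-SVP in the gas phase came out 15.5 kcal/mol too high.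

Now the kind of energy. As to vibration, going from electronic energy to electronic energy with zero-point energy at B3LYP-D3(BJ)/def2-SVP in the gas phase raises the barrier, counted from the separated molecules, by 1.2 kcal/mol. The enthalpy of activation is the difference in enthalpy between the transition state and the chosen starting point, that is, the electronic energy with zero-point and thermal terms added. For this step, going from electronic energy to enthalpy at B3LYP-D3(BJ)/def2-SVP in the gas phase moves the barrier, counted from the separated molecules, by 0.4 kcal/mol, which counts as about the same. With the free energy, going from electronic energy to free energy (harmonic, 1 atm) at B3LYP-D3(BJ)/def2-SVP in the gas phase raises the barrier, counted from the separated molecules, by 12.8 kcal/mol. With low modes treated after Grimme and the other standard state, the same saddle point means a 27.8 kcal/mol barrier in free energy (low modes after Grimme, 1 M) above the separated molecules at ωB97M-V/def2-TZVP//B3LYP-D3(BJ)/def2-SVP in the gas phase.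

Finally the starting point of the count. The two partners can form a complex, and from there the calculation finds a 17.2 kcal/mol barrier in electronic energy above the complex of the two partners at ωB97M-V/def2-TZVP//B3LYP-D3(BJ)/def2-SVP in the gas phase. At the level of the geometries, counted from the complex of the two partners the barrier in electronic energy at B3LYP-D3(BJ)/def2-SVP in the gas phase is 2.4 kcal/mol higher than counted from the separated molecules. Keep basis-set superposition in mind: with a double-zeta basis, partners that sit close use each other's basis functions, so the complex and the saddle point both come out a few kcal/mol too low relative to the separated molecules.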